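Look at the drawing. The first partner, `C[N-:6][N+:5]#[C:1]C(F)(F)F`, carries a methyl group on N6 and a trifluoromethyl group on C1. The propyl member's alkene is `CCC[C:2](C)=[CH2:7]`: C7 is a bare methylene end, and C2 holds a methyl group and the propyl group. The propanoyl member uses `CCC(=O)[C:2](C)=[CH2:7]`, with a propanoyl group on C2 in place of the propyl group and everything else unchanged. The step as drawn for the propyl member is `C[N-:6][N+:5]#[C:1]C(F)(F)F.CCC[C:2](C)=[CH2:7]>>CCC[C@:2]1(C)[N:6](C)[N:5]=[C:1](C(F)(F)F)[CH2:7]1`. C1-C7 and N6-C2 form, and a ring of five atoms closes. The one change sits directly on C2, an atom that gains a bond in this step, and the carbonyl carbon of the new group is bonded to that atom.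

From these structures the forecaster reasoned that a carbonyl group conjugated to the alkene would lower the energy of the alkene's accepting orbital. It reasoned that this should make the alkene a better partner for the other molecule. The forecaster thought that a weakly donating propyl group would offer none of this and would raise that orbital. The forecaster concluded that the propanoyl member would have the lower barrier. It guessed a figure for the gap as well.

The setting, unless another is named: electronic energy, ωB97M-V/def2-TZVP//B3LYP-D3(BJ)/def2-SVP, the gas phase, with a barrier measured from the separated molecules. The blind forecast that the propanoyl member would have the lower barrier holds: the barrier in electronic energy above the separated molecules at ωB97M-V/def2-TZVP//B3LYP-D3(BJ)/def2-SVP in the gas phase for the propanoyl member, 1.8 kcal/mol, is lower than that for the propyl member, 6.7 kcal/mol. On the size of the gap, the blind forecast of 3.0 kcal/mol for the gap by which the propanoyl member would lie below the other, both barriers taken in electronic energy above the separated molecules at ωB97M-V/def2-TZVP//B3LYP-D3(BJ)/def2-SVP in the gas phase, came out 1.9 kcal/mol too small, which counts as a hit. Between the two members, the barrier in electronic energy above the separated molecules at ωB97M-V/def2-TZVP//B3LYP-D3(BJ)/def2-SVP in the gas phase of the propyl member lies 4.9 kcal/mol above that of the propanoyl member. For comparison, the barrier in electronic energy above the separated molecules at B3LYP-D3(BJ)/def2-SVP in the gas phase for the propanoyl member, -4.1 kcal/mol, is lower than that for the propyl member, 1.8 kcal/mol.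

Next come the transition states. For these, bond orders are Wiberg bond orders in the IAO basis and charges are IAO charges, at B3LYP-D3(BJ)/def2-SVP. The transition state is early in both members. The propanoyl transition state is s-trans: the oxygen of the carbonyl group stands on the side of its bond to C2 away from the double bond C7-C2.

The change sits on C2. The next bond to ask about is N6-C2, the one that ends on that atom. N6-C2 at the transition state of the propyl member, 2.65 Å, is longer than that bond at the transition state of the propanoyl member, 2.59 Å. The other bond that forms is C1-C7, at the methylene end. C1-C7 at the transition state of the propanoyl member, 2.33 Å, is longer than that bond at the transition state of the propyl member, 2.27 Å. At the end of the step, with the ring closed, the reaction energy in electronic energy between the separate, relaxed molecules of the two sides at ωB97M-V/def2-TZVP//B3LYP-D3(BJ)/def2-SVP in the gas phase for the propanoyl member, -72.7 kcal/mol, is higher than that for the propyl member, -74.8 kcal/mol.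

Back at the transition states, the charges on the four atoms of the two new bonds remain to be read. At C1, the charge on C1 at the transition state of the propanoyl member, -0.07 e, and that at the transition state of the propyl member, -0.08 e, are about the same. At C7, the other end of that new bond, the charge on C7 at the transition state of the propyl member, -0.32 e, is more negative than that at the transition state of the propanoyl member, -0.28 e. At C2, where the group was changed, the charge on C2 at the transition state of the propyl member, 0.07 e, is more positive than that at the transition state of the propanoyl member, -0.02 e. At N6, the nitrogen that bonds to C2, the charge on N6 at the transition state of the propanoyl member, -0.16 e, is more positive than that at the transition state of the propyl member, -0.20 e.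

Does the charge on N6 at the transition state go along with the barrier here?

In this pair the lower barrier in electronic energy above the separated molecules at ωB97M-V/def2-TZVP//B3LYP-D3(BJ)/def2-SVP in the gas phase goes with the less negative charge on N6 at the transition state.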